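Which groups sit on or next to the reacting atoms of `COc1ccc([C:9]2=[CH:1][C@@H:4]3O[C@H:7]2[CH:8]=[CH:5]3)cc1>>COc1ccc(-[c:9]2[cH:1][cH:4]o[cH:7]2)cc1.[CH:5]#[CH:8]`? A phenyl ring sits on C9, and that ring bears a methoxy group para to C9. C1, C4, C5, C7 and C8 each bear one hydrogen. C4 and C7 each bear the bridging oxygen as well. C7 stands next to the aryl-bearing C9, and C4 stands next to C1.

As drawn, from left to right, this step is a retro-Diels-Alder loss of an alkyne from a 7-oxanorbornadiene to a furan.

What is the skeleton of the reactant? The reactant, `COc1ccc([C:9]2=[CH:1][C@H:4]3[CH:5]=[CH:8][C@@H:7]2O3)cc1`, is bicyclic, with C4 and C7 as its bridgeheads. Three bridges join them: the oxygen, the two-carbon unit of C1 and C9 with its double bond, and the two-carbon unit of C5 and C8 with its double bond. C5 is bonded to C4, and C8 is bonded to C7.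

Which bonds break? Two of them: C4-C5 and C7-C8. Each is a carbon-carbon single bond from a bridgehead to the bridge that carries no aryl group. The oxygen stays bonded to C4 and C7, and the aryl ring stays on C9.

Which bonds change their order? C4-C1 rises to a double bond. C9-C7 rises to a double bond. C1-C9 drops to a single bond. C8-C5 rises to a triple bond.

What is new in the products? The oxygen, C4, C1, C9 and C7 now make up the furan ring of `COc1ccc(-[c:9]2[cH:1][cH:4]o[cH:7]2)cc1`, with the aryl group on C9. C5 and C8, each with its hydrogen, leave as acetylene, `C#C`.

Electronic energies in the gas phase, barriers from the reactant at its lowest located minimum; both levels on geometries from B3LYP-D3(BJ)/def2-SVP.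

At B3LYP-D3(BJ)/def2-SVP this step's barrier is 37.4 kcal/mol, at ωB97M-V/def2-TZVP 42.0 kcal/mol: a move by +4.6 kcal/mol.

Of its class 153 steps are computed alike: for them that move has a median of +5.4 kcal/mol, and eight of ten lie between +3.9 kcal/mol and +7.1 kcal/mol: this step lies inside that span.

In eight of ten or more of these steps the class's median, added to the barrier at B3LYP-D3(BJ)/def2-SVP, gave the barrier at ωB97M-V/def2-TZVP to within 1.7 kcal/mol: on a next step of the class computed alike allow for that much.

Held against this step: the sum, 42.8 kcal/mol, lies 0.8 kcal/mol from the barrier at ωB97M-V/def2-TZVP, 42.0 kcal/mol: inside the allowance.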